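What sits on and next to the reacting atoms, straight off the drawn reaction: `C[B:5](C)[C@@H:1]1[CH:4]=[CH:8][CH:9]=[C:3]1c1ccco1>>C[B:5](C)[C@H:4]1[CH:1]=[C:3](c2ccco2)[CH:9]=[CH:8]1`.

As drawn, from left to right, this step is a [1,5]-sigmatropic shift of a boryl group around a cyclopentadiene ring.

The reactant is a cyclopentadiene, with a ring of five carbons. Going round that ring from the carbon that holds boron, the order is C1, C4, C8, C9, C3, and C3 is joined back to C1. C1 is the one saturated ring carbon. It bears B5 and one hydrogen. B5 carries two methyl groups, so the substituent on C1 is a dimethylboryl group, and boron has three bonds as drawn. The two ring neighbours of C1 are C4, which bears a hydrogen, and C3, which bears a furyl group. That furyl group is a furan ring joined through the carbon next to its oxygen. C8 and C9 bear one hydrogen each.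

In the drawn reactant, C4-C8 is a double bond and C9-C3 is a double bond. C8-C9 is a single bond, and C1-C3 is a single bond.

Now the changes. B5-C1 breaks and B5-C4 forms, in the same step. C1-C3 rises to a double bond. C8-C9 rises to a double bond. C4-C8 drops to a single bond. C9-C3 drops to a single bond. The two methyl groups stay on boron, the furyl group stays on C3, and the furan ring is drawn the same on both sides.

The product is again a cyclopentadiene, and its saturated ring carbon is now C4, which bears the dimethylboryl group and its own hydrogen. C1 now bears only its hydrogen. The carbon with boron and the carbon with the furyl group are neighbours in the reactant; in the product, C1 stands between them.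

In this class one molecule passes through the saddle point; level, geometries and harmonic frequencies: B3LYP-D3(BJ)/def2-SVP; an ideal gas, 298.15 K, 1 atm; barriers count from the reactant at its lowest located minimum.

A Gibbs free energy of activation adds to the electronic barrier the changes in zero-point energy, thermal enthalpy and, times minus the temperature, entropy.

This reaction's barrier: 4.7 kcal/mol in electronic energy, 6.1 kcal/mol in free energy; the correction is +1.4 kcal/mol.

By itself the entropy term is +2.0 kcal/mol: on one molecule's way to the saddle point, translation and nearly all rotation stay as they were.

46 reactions of the class are counted: their median correction is +0.8 kcal/mol, and four of five run from +0.3 kcal/mol to +1.2 kcal/mol; here it lies over that range.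

Among these reactions a correction of +0.8 kcal/mol brought the electronic barrier to the one in free energy, within a margin of 0.5 kcal/mol, in at least four cases in five.

Here: 4.7 kcal/mol plus 0.8 kcal/mol makes 5.5 kcal/mol, against 6.1 kcal/mol computed: 0.6 kcal/mol apart, outside the margin.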